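Start with the drawing: `C1CC1[C:5]#[N+:1][O-:4].CC[C:9]#[C:6]C>>CC[c:9]1[o:4][n:1][c:5](C2CC2)[c:6]1C`. What sits next to the reacting atoms? A cyclopropyl group sits on C5, and C5 is triply bonded to N1, which carries O4 with its negative charge. On the other partner, C6 bears a methyl group and C9 bears an ethyl group, and these two carbons share a triple bond. Two bonds form, C5-C6 and O4-C9. The product holds a five-membered ring.

The step drawn here, read from left to right, is a 1,3-dipolar cycloaddition of a nitrile oxide to an alkyne.

What could one claim before any calculation? The forecaster judged the alkyne electronically unactivated. It expected such an alkyne to react slowly because the orbital gap should be larger and the alkyl groups would have to bend out of the way. The forecaster assumed that the cyclopropyl group would add some hindrance at the forming C5-C6 bond. The forecaster reasoned that the reaction energy should be strongly negative, because two pi bonds would be consumed, two sigma bonds made and an aromatic ring gained.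

Two things need checking: the height of the climb and the energy at the end of the path. Neither means anything until its terms are fixed. Unless something else is named, barriers are counted from the separated molecules and given in electronic energy, in the gas phase, at ωB97M-V/def2-TZVP//B3LYP-D3(BJ)/def2-SVP. On those terms, the calculation gives a 16.1 kcal/mol barrier above the separated molecules, in electronic energy at ωB97M-V/def2-TZVP//B3LYP-D3(BJ)/def2-SVP in the gas phase. The blind forecast of 15.0 kcal/mol for the barrier in electronic energy above the separated molecules at ωB97M-V/def2-TZVP//B3LYP-D3(BJ)/def2-SVP in the gas phase lies 1.1 kcal/mol under the calculated value and counts as a hit.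

But is that the only honest way to count? The two partners can also sit together in a complex, a minimum at the reactant end of the path. The same saddle point then carries a 20.5 kcal/mol barrier above the complex of the two partners, in electronic energy at ωB97M-V/def2-TZVP//B3LYP-D3(BJ)/def2-SVP in the gas phase. Counted from the complex of the two partners the barrier in electronic energy at B3LYP-D3(BJ)/def2-SVP in the gas phase is 6.0 kcal/mol higher than counted from the separated molecules. One caution: in a basis of this size each partner borrows the other's basis functions once the two are close, which lowers the complex and the transition state by a few kcal/mol against the separated molecules (basis-set superposition).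

The next question concerns the method. What happens to the climb when the structures stay frozen and only the energy expression changes? Keeping the structures of the saddle point and of the minima on both sides as B3LYP-D3(BJ)/def2-SVP gave them, the barrier in electronic energy above the separated molecules in the gas phase is 12.1 kcal/mol at B3LYP-D3(BJ)/def2-SVP, 17.4 kcal/mol at B3LYP/6-31G(d), 10.4 kcal/mol at B3LYP-D3(BJ)/6-31G(d), 17.0 kcal/mol at ωB97X-D/6-311+G(d,p) and 16.1 kcal/mol at ωB97M-V/def2-TZVP. Each change can also be read against the level that supplied the geometry. In electronic energy in the gas phase, the change from B3LYP-D3(BJ)/def2-SVP to B3LYP/6-31G(d)//B3LYP-D3(BJ)/def2-SVP raises the barrier, counted from the separated molecules, by 5.3 kcal/mol. Likewise, in electronic energy in the gas phase, the change from B3LYP-D3(BJ)/def2-SVP to B3LYP-D3(BJ)/6-31G(d)//B3LYP-D3(BJ)/def2-SVP lowers the barrier, counted from the separated molecules, by 1.7 kcal/mol. In the third comparison, in electronic energy in the gas phase, the change from B3LYP-D3(BJ)/def2-SVP to ωB97X-D/6-311+G(d,p)//B3LYP-D3(BJ)/def2-SVP raises the barrier, counted from the separated molecules, by 4.9 kcal/mol.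

And what of a surrounding medium? Three continuum calculations speak to that. The barrier, counted from the separated molecules, rises by 1.8 kcal/mol on the way from the gas phase into a conductor-like polarizable continuum model of acetonitrile, at B3LYP-D3(BJ)/def2-SVP, in electronic energy. Next, the barrier, counted from the separated molecules, rises by 2.5 kcal/mol on the way from the gas phase into the SMD (solvation model based on density) continuum model of acetonitrile, at B3LYP-D3(BJ)/def2-SVP, in electronic energy, and the barrier, counted from the separated molecules, rises by 2.4 kcal/mol on the way from the gas phase into the SMD (solvation model based on density) continuum model of toluene, at B3LYP-D3(BJ)/def2-SVP, in electronic energy.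

Where, finally, does the step lead? The path ends at a -79.1 kcal/mol reaction energy between the minima at the two ends of the path, in electronic energy at ωB97M-V/def2-TZVP//B3LYP-D3(BJ)/def2-SVP in the gas phase. The geometry's own level gives a -74.1 kcal/mol reaction energy between the minima at the two ends of the path, in electronic energy at B3LYP-D3(BJ)/def2-SVP in the gas phase. The separated sides show a -83.5 kcal/mol reaction energy between the separate, relaxed molecules of the two sides, in electronic energy at ωB97M-V/def2-TZVP//B3LYP-D3(BJ)/def2-SVP in the gas phase. The blind forecast of -72.0 kcal/mol for the reaction energy in electronic energy between the separate, relaxed molecules of the two sides at ωB97M-V/def2-TZVP//B3LYP-D3(BJ)/def2-SVP in the gas phase lies 11.5 kcal/mol over the calculated value.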